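The 2-furyl member: `C[C:2]([O:8][C@@H:6](c1ccco1)[CH:1]=[CH2:5])=[CH2:3]>>C[C:2](=[O:8])[CH2:3][CH2:5]/[CH:1]=[CH:6]\c1ccco1`

The acetyl member: `CC(=O)[C@@H:6]([CH:1]=[CH2:5])[O:8][C:2](C)=[CH2:3]>>CC(=O)/[CH:6]=[CH:1]\[CH2:5][CH2:3][C:2](C)=[O:8]`

The pair shown is made of two reactions of a single class: from left to right as drawn, a Claisen-type [3,3]-sigmatropic rearrangement of an allyl vinyl or allyl aryl ether, sulfide or amine each time.

Same in both: six labelled atoms, C1, C2, C3, C5, C6 and O8, and the methyl group on C2. Left-hand side, for each member: one ether. O8 links C2 to C6, C3-C2 is a double bond with C3 as a methylene end, and C1-C5 is a double bond on C6 with C5 as a methylene end. Right-hand side, for each member: one ketone, with O8 as its oxygen on C2, in a carbon chain C2, C3, C5, C1, C6.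

The bonds, told once for both: C3-C5 is the new bond and O8-C6 is lost. C2-O8 rises to a double bond, and so does C6-C1. C3-C2 drops to a single bond, and so does C1-C5.

The one change of group is on C6. The 2-furyl member has a furan ring joined to C6 through the ring carbon next to the ring oxygen. The acetyl member has an acetyl group joined to C6 through its carbonyl carbon. On the left-hand side the group stands directly on C6, an atom whose bonds change, beside O8, C1 and a hydrogen. On the right-hand side it stands on that same atom, drawn cis to C5 across C6-C1.

The reaction energies compared come from the single level B3LYP-D3(BJ)/def2-SVP, for the gas phase; which member has the lower, that is the more negative, reaction energy is said only for differences above 1.0 kcal/mol; one definition serves both members: right-hand side less left-hand side, taken between the reactant and the product, each at its lowest located minimum; reactants and products keep the structures optimised at B3LYP-D3(BJ)/def2-SVP, where their harmonic frequencies are computed as well; each free energy is that of ideal gases at 1 atm and 298.15 K.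

The reaction energies in electronic energy are -27.0 kcal/mol (the 2-furyl member) and -23.2 kcal/mol (the acetyl member); the two differ by 3.8 kcal/mol, with the 2-furyl member the lower.

In free energy the reaction energy of the 2-furyl member is -27.2 kcal/mol and that of the acetyl member -22.5 kcal/mol; the two differ by 4.7 kcal/mol, with the 2-furyl member the lower.

The acetyl member's reaction energy less the 2-furyl member's equals the energy of an exchange on paper, in which the acetyl member's reaction runs forwards and the 2-furyl member's backwards.

Between electronic energy and free energy the shifts in reaction energy are -0.2 kcal/mol for the 2-furyl member, +0.7 kcal/mol for the acetyl member; the difference reads +3.8 kcal/mol in electronic energy and +4.7 kcal/mol in free energy and so changes by 0.9 kcal/mol.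

Within the class (1,477 counted pairs from 1,515 reactions), a pair's difference changes by a median of 0.6 kcal/mol, against 0.7 kcal/mol for a reaction energy alone, both as sizes; in eight pairs out of ten the change is 1.2 kcal/mol or less; 1,083 pairs can be ranked in electronic energy, and in free energy the ranking is unchanged in 939, reversed in none and lost, as too close, in 144; this pair is part of that count.

In the case of one more pair from this class, take the difference as it stands in electronic energy and use that value in free energy: eight pairs out of ten stay within 1.2 kcal/mol; of the 1,083 ranked pairs the ranking survives in 939; one reaction energy alone shifts by 0.7 kcal/mol in the median, more than the 0.6 kcal/mol of a difference but short of double; the counts compare one setting with the other and give no verdict on the harmonic treatment.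

For this pair the rule is off by 0.9 kcal/mol, a miss within the 1.2 kcal/mol that covers eight pairs in ten; and the 2-furyl member keeps the lower reaction energy from electronic energy to free energy.

How often such an estimate holds was counted on some computed cases of the class; for further cases it may hold less often.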